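`C/[C:9](C1CCCC1)=[S+:3]\[O-:8].FC(F)(F)[C:6]#[CH:5]`

The ring in which the bonds change holds five reacting atoms at the saddle point, C9, S3, O8, C5 and C6, and they come from this reaction: `C/[C:9](C1CCCC1)=[S+:3]\[O-:8].FC(F)(F)[C:6]#[CH:5]>>C[C@:9]1(C2CCCC2)[S:3][O:8][CH:5]=[C:6]1C(F)(F)F`. The step drawn here, read from left to right, is a 1,3-dipolar cycloaddition of a sulfine (a thiocarbonyl oxide) to an alkyne.

The sulfine supplies three of these atoms. C9 carries a methyl group and a cyclopentyl group and is joined by a double bond to S3. S3 bears a formal positive charge and holds O8, which bears a formal negative charge. The alkyne supplies the other two atoms, C5 and C6, joined by a triple bond. C5 is the terminal carbon and carries the one hydrogen atom of that molecule, and C6 carries the trifluoromethyl group.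

The two ends of the three-atom chain of the sulfine, C9 and O8, are the atoms that bond to the alkyne. C9 is paired with C6, the carbon with the trifluoromethyl group, and O8 is paired with C5, the carbon with the hydrogen atom. Two bonds form, C9-C6 and O8-C5. C9-S3 drops to a single bond. C6-C5 drops to a double bond. S3-O8 is drawn as a single bond on both sides of the arrow.

The product holds a new five-membered ring, closed by C9-C6 and O8-C5, and the formal charges on S3 and O8 are gone. C9 now bears four different groups, the methyl group, the cyclopentyl group, S3 and C6, and is drawn as a stereocentre of one configuration.

Both barriers count from the separated molecules, at B3LYP-D3(BJ)/def2-SVP in the gas phase, with geometries and harmonic frequencies of that level; in this class two molecules meet at the saddle point. Zero-point energy is what a molecule's vibrations keep at absolute zero; a barrier takes in its change from starting point to saddle point. In electronic energy 6.2 kcal/mol, with zero-point energy 7.3 kcal/mol: this reaction's correction comes to +1.1 kcal/mol. In the 615 reactions counted for this class the median correction is +1.0 kcal/mol, four in five from +0.7 kcal/mol to +1.3 kcal/mol. What to try on a further reaction of the class: add 1.0 kcal/mol, allow a margin of 0.3 kcal/mol; at least four cases in five stayed inside that. Here: 6.2 kcal/mol plus 1.0 kcal/mol makes 7.2 kcal/mol, against 7.3 kcal/mol computed: 0.1 kcal/mol apart, inside the margin.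

How often such an estimate holds was counted on some computed cases of the class; for further cases it may hold less often.

Oxidised sulfur needs a larger basis than def2-SVP. B3LYP-D3(BJ)/def2-SVP puts this step's electronic barrier too low: on the same geometries ωB97M-V/def2-TZVP gives 17.2 kcal/mol.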